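`CC(=O)O[C:3]1=[CH:4][S:7][C@H:8]1C`

The bonds to be made and broken lie among C3, C4, S7 and C8 in `CC(=O)O[C:3]1=[CH:4][S:7][C@H:8]1C>>CC(=O)O/[C:3]([CH:4]=[S:7])=[CH:8]\C`. As drawn, from left to right, this step is a four-electron ring opening of a 2H-thiete. The reactant is a four-membered ring of C3, C4, S7 and C8, with a double bond between C3 and C4. C3 carries the acetoxy group through its ester oxygen, C4 carries one hydrogen, and C8 is a stereocentre carrying one hydrogen and a methyl group. S7-C8 breaks. In the same step, C4-C3 drops to a single bond, C3-C8 rises to a double bond and S7-C4 rises to a double bond. The product is an open chain: S7 is now a terminal sulfur on C4, and the methyl group on C8 stands on the same side of the new C3-C8 double bond as the acetoxy group on C3. B3LYP-D3(BJ)/def2-SVP for energies, geometries and harmonic frequencies alike, an ideal gas at 298.15 K and 1 atm; in this class one molecule passes through the saddle point, and barriers count from the reactant at its lowest located minimum. The Gibbs free energy of activation is the electronic barrier plus the changes in zero-point energy and thermal enthalpy, plus the entropy term, which is minus the temperature times the change in entropy. On this step a correction of -2.1 kcal/mol links the electronic barrier, 23.0 kcal/mol, to the barrier in free energy, 20.9 kcal/mol. Taken alone the entropy term amounts to -0.7 kcal/mol; with one molecule, translation is kept and rotation nearly so, and what changes is vibration. Four in five corrections among 106 counted steps of this class fall between -1.9 kcal/mol and -0.5 kcal/mol; the median is -1.2 kcal/mol; the step told here lies under that range. Take 1.2 kcal/mol off a further step's electronic barrier to estimate its barrier in free energy; of the class's counted steps at least four in five lay within the margin, 0.7 kcal/mol. On this step the rule predicts 21.8 kcal/mol, the calculation finds 20.9 kcal/mol, 0.9 kcal/mol away, outside the margin.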